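What sits on the reacting atoms? The step as drawn is `[CH:9](COc1c(CC[C@H]2C(CCCC2=O)(C)C)cc(C(C)C)c(O)[c:4]1)=[CH2:6]>>C(Cc1cc(C(C)C)c([c:4]2[C@H:9]([CH2:6])COc21)O)[C@@H]1C(CCCC1(C)C)=O`. C4 is the radical carbon of the benzene ring. It lies between the ring carbon bearing the hydroxyl group and the ring carbon bearing the allyloxy group. C9 is the inner carbon of that allyl group, and C6 is its methylene end. Which bonds must change? C9-C4 forms and C6-C9 falls to a single bond. The drawing shows a closure of a five-membered ring by an aryl radical on an allyl group.

What has to be known now? Two things: how long the forming bond is at the saddle point, and how high the barrier is. The forecaster reasoned that an aryl sigma radical would be very reactive. It reasoned that the new sigma bond would be much stronger than the pi bond lost, so the transition state should be early. The forecaster thought the short tether would add only a modest penalty. It assumed that freezing soft rotations of the allyl arm would put the free energy barrier a little above the electronic one. An early transition state should leave C9-C4 long, and the short tether should pull it in somewhat.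

Can the geometry test this? The reactant has C6-C9 of length 1.32 Å at the path's start. The computation yields C9-C4 at 2.33 Å in the transition structure, beside C6-C9 at 1.34 Å at the saddle. The guess of 2.30 Å for C9-C4 turned out 0.03 Å too short.

How high is the climb? Energies are gas-phase free energy (low modes treated after Grimme, 298 K, 1 atm), counted from the minimum at the start of the path. Behind the geometries and energies stands a neural network potential named OrbMol v2. The calculation yields a barrier that comes to 2.3 kcal/mol. The blind forecast of 6.5 kcal/mol for the barrier proved 4.2 kcal/mol too high. The path was traced from one initial conformer.

What does the product look like? Its optimised structure shows C9-C4 measuring 1.51 Å at the path's end, beside C6-C9 at 1.48 Å in the path's last minimum. And the energy balance of the step? It stands at a -35.2 kcal/mol reaction energy from one end of the path to the other. The potential imitates ωB97M-V in def2-TZVPD.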